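`FC(F)(F)[C:7]#[N+:1][O-:9].COC[C:3]#[CH:4]>>COC[c:3]1[c:7](C(F)(F)F)[n:1][o:9][cH:4]1`

`CC[C:7]#[N+:1][O-:9].COC[C:3]#[CH:4]>>CC[c:7]1[n:1][o:9][cH:4][c:3]1COC`

The pair shown is made of two reactions of a single class: each time, from left to right as drawn, a 1,3-dipolar cycloaddition of a nitrile oxide to an alkyne.

The trifluoromethyl member and the ethyl member start from the same alkyne, in which C3 and C4 are joined by a triple bond, C4 carries a hydrogen and C3 the methoxymethyl group. The other molecule on each left-hand side is a nitrile oxide, its atoms joined in the chain C7, N1, O9, with a triple bond drawn at C7-N1, a positive formal charge on N1 and a negative one on O9. On each right-hand side stands one neutral molecule, a five-membered ring of the atoms C3, C4, O9, N1 and C7. That ring has two bonds that the left-hand side lacks: C7-C3 and O9-C4. Neither reaction as drawn separates a pair of bonded atoms; what is gone are the triple bonds at C7-N1 and C3-C4, whose atoms remain neighbours in the ring. The one group that is changed is the substituent on C7: a trifluoromethyl group in the trifluoromethyl member, an ethyl group in the ethyl member. On each side it is bonded directly to C7, an atom whose bonds change.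

Right-hand side less left-hand side, taken between the separate, relaxed molecules of the two sides: that is either member's reaction energy; which member has the lower, that is the more negative, reaction energy is said only for differences above 1.0 kcal/mol; reactants and products keep their gas-phase structures, and the solvent model is applied to these in a single-point calculation; the reaction energies compared are electronic ones, from the single level B3LYP-D3(BJ)/def2-SVP.

The trifluoromethyl member's reaction energy in the gas phase amounts to -87.9 kcal/mol, the ethyl member's to -83.1 kcal/mol: a difference of 4.8 kcal/mol, and the trifluoromethyl member lies lower.

The reaction energies in a conductor-like polarizable continuum model of acetonitrile are -86.8 kcal/mol (the trifluoromethyl member) and -80.6 kcal/mol (the ethyl member), so that the trifluoromethyl member lies 6.2 kcal/mol lower.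

The ethyl member's reaction energy less the trifluoromethyl member's equals the energy of an exchange on paper, in which the ethyl member's reaction runs forwards and the trifluoromethyl member's backwards.

Between the gas phase and the conductor-like model of acetonitrile the shifts in reaction energy are +1.1 kcal/mol for the trifluoromethyl member, +2.5 kcal/mol for the ethyl member; the difference reads +4.8 kcal/mol in the gas phase and +6.2 kcal/mol in the conductor-like model of acetonitrile and so changes by 1.4 kcal/mol.

For 245 counted pairs from 172 reactions of the class, 0.4 kcal/mol is the median size of a difference's change, 2.1 kcal/mol that of a reaction energy's shift; in eight pairs out of ten the change is 0.9 kcal/mol or less; a lower member is named in the gas phase in 156 pairs; in the conductor-like model of acetonitrile that member stays lower in 139, gives way in none, and the call is too close in 17; this pair is one of the pairs counted for the class.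

On a further pair from this class, carry the difference in the gas phase over unchanged; eight times out of ten the difference in the conductor-like model of acetonitrile lies within 0.9 kcal/mol of that; the lower member stays the lower in 139 of 156 pairs that can be ranked; for a single reaction energy the median shift is 2.1 kcal/mol: at least twice a difference's 0.4 kcal/mol; the counts compare one setting with the other and give no verdict on the continuum model.

The rule, applied to this pair, misses by 1.4 kcal/mol, outside the 0.9 kcal/mol allowed; the ranking is the same both times: the trifluoromethyl member lies lower in the gas phase and in the conductor-like model of acetonitrile.

How often such an estimate holds was counted on some computed cases of the class; for further cases it may hold less often.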